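`Cl[C:1]#[N+:3][O-:5].C[C:7](C)=[CH:4]c1ccccc1`

Let us put the bonds on the board, each by its labels. C1-C7 forms, and O5-C4 forms. Those are the two new links between the partners, and each of them joins one end of `Cl[C:1]#[N+:3][O-:5]` to one carbon of the alkene `C[C:7](C)=[CH:4]c1ccccc1`. In the three-atom partner, C1 carries the chlorine and is drawn with a triple bond to N3, which bears the formal positive charge, while O5 bears the negative one. In the other partner, C7 carries two methyl groups and C4 carries the phenyl ring and one hydrogen. The product is `C[C:7]1(C)[C:1](Cl)=[N:3][O:5][C@@H:4]1c1ccccc1`. Its new ring runs through C7, C1, N3, O5 and C4, five atoms as drawn. Within that ring C1-N3 drops to a double bond, and C7-C4 drops to a single bond.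

The two ends of the alkene are unlike, and so are the two ends of the three-atom partner. That leaves us with questions. Do the two new bonds change together or one after the other? Where on the path does the transition state lie? How high is the barrier?

Two conventions go up on the board before we walk the path. On the one hand, bond orders are Wiberg bond orders in the IAO basis. On the other, energies are given in electronic energy at B3LYP-D3(BJ)/def2-SVP in the gas phase, unless something else is named, and a barrier is counted from the complex of the two partners.

We now follow the path from the reactant end, and we stop where the energy is at its top. What we look at there is the pair of gaps across which the partners face each other, from C1 to C7 and from O5 to C4. In the calculation, 24% into the stretch of the path in which the bonds change, the electronic energy at B3LYP-D3(BJ)/def2-SVP in the gas phase stands at 12.1 kcal/mol above the complex of the two partners; C1-C7 is 2.27 Å long (bond order 0.26), O5-C4 is 2.48 Å long (0.17). On the question of location, the transition state lies at 23% of the stretch of the path in which the bonds change. The reacting atoms there form a ring of five atoms.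

This same point carries the height. The path's own level yields a barrier in electronic energy above the complex of the two partners at B3LYP-D3(BJ)/def2-SVP in the gas phase that comes to 12.1 kcal/mol. A single-point energy on the same geometry gives a barrier in electronic energy above the complex of the two partners at ωB97M-V/def2-TZVP//B3LYP-D3(BJ)/def2-SVP in the gas phase that comes to 15.7 kcal/mol.

We go on toward the product end. The thing to watch now is how each of the two gaps stands once the ring has taken on its product connectivity, the carbon-carbon link on one side and the carbon-oxygen link on the other. At the next stop, 77% into the stretch of the path in which the bonds change, the electronic energy at B3LYP-D3(BJ)/def2-SVP in the gas phase stands at 19.7 kcal/mol below the complex of the two partners; C1-C7 is 1.60 Å long (bond order 0.90), O5-C4 is 1.95 Å long (0.64).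

One question is still open on the board, the one about sequence, and it concerns the whole stretch and not a single stop on it. To settle it we ask where each new bond passes the midpoint of its own change. The computed bond orders say that C1-C7 reaches half of its change at 38% of the stretch of the path in which the bonds change, and that O5-C4 reaches half of its change at 55% of that stretch. As for the sequence, along the path C1-C7 changes before O5-C4.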